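In `C[c:4]1[n:8][n:3][n:5](C2CCCC2)[n:9]1>>C[C:4]#[N+:9][N-:5]C1CCCC1.[N:8]#[N:3]`, the two bonds that have to break are C4-N8 and N5-N3. As drawn, from left to right, this step is a loss of dinitrogen from a 2,5-disubstituted tetrazole to a nitrile imine. The reactant is a five-membered ring of one carbon and four nitrogens, running C4, N8, N3, N5, N9 and back to C4. C4 carries a methyl group, and N5 carries a cyclopentyl group, attached through one carbon of that group. N8, N3 and N9 carry nothing outside the ring. As drawn, the reactant has no formal charges. The ring neighbours of C4 are N8 and N9, and those of N5 are N3 and N9, so N9 is the atom between C4 and N5. N8 and N3 are ring neighbours, and each of the two breaking bonds ends on one of them, so that pair leaves the ring as one unit. The step takes one molecule to two, with no other partner involved. The remaining atoms C4, N9 and N5 stay joined as an open chain, and the ring is gone. N3-N8 becomes the triple bond of dinitrogen, `N#N`. In the other product, `C[C:4]#[N+:9][N-:5]C1CCCC1`, the new feature is the triple bond C4-N9, with the methyl group on C4; N9 bears a formal positive charge, and N5, which keeps the cyclopentyl group, bears a formal negative charge. No bond of the methyl group or of the cyclopentyl ring changes. Both barriers are electronic energies in the gas phase, counted from the minimum at the reactant end of the path, on geometries from B3LYP-D3(BJ)/def2-SVP. This step's barrier reads 44.4 kcal/mol at B3LYP-D3(BJ)/def2-SVP and 51.4 kcal/mol at ωB97M-V/def2-TZVP, a move by +7.0 kcal/mol. The 40 steps of its class computed alike show +7.5 kcal/mol in the median for that change, eight of ten between +7.2 kcal/mol and +7.8 kcal/mol: this step lies under the lower end of that span. Add the class's median to a barrier at B3LYP-D3(BJ)/def2-SVP: in eight of ten or more of these steps the sum lay within 0.3 kcal/mol of the barrier at ωB97M-V/def2-TZVP; on a next step of the class allow for as much. Held against this step: the sum, 51.9 kcal/mol, lies 0.5 kcal/mol from the barrier at ωB97M-V/def2-TZVP, 51.4 kcal/mol: outside the allowance.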